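On seeing the structures, the forecaster thought of the two oxygens: the Z geometry of the double bond should hold them near each other. The step as drawn is `CCC[C:3](=[O:2])/[CH:4]=[CH:9]\[O:6][SiH3:7]>>CCC/[C:3]([O:2][SiH3:7])=[CH:4]/[CH:9]=[O:6]`. As drawn, from left to right, this step is a 1,5-shift of a silyl group between the two oxygens of a silyl enol ether of a 1,3-dicarbonyl compound. On the left, O2 is the carbonyl oxygen on C3, the carbon that carries the propyl chain, and O6 is the oxygen on C9 that carries the silyl group. C3 and C9 are linked through C4. On the right, the silyl group sits on O2, and O6 is the carbonyl oxygen on C9. The bond O2-Si7 forms and O6-Si7 breaks. The bonds between these atoms change as drawn: C4-C9 drops to a single bond, C3-C4 rises to a double bond, O2-C3 drops to a single bond and C9-O6 rises to a double bond.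

The forecaster reasoned that the only real event would be an excursion to five ligands at silicon. It argued that silicon tolerates a fifth ligand readily. The forecaster pictured a trigonal bipyramid at the transition state, with both oxygens roughly apical and the three hydrogens equatorial. Such an arrangement was thought to make the step symmetric in kind. Both silicon-oxygen bonds should then be stretched by a similar amount, each somewhat longer than a normal single bond between these atoms. A slight difference was also expected: O2-Si7 should be a touch shorter than O6-Si7. The forecaster argued that the ketone oxygen would be the better donor. The forecaster judged the two ends of the step to be close in energy: a more substituted enol double bond should gain a little, and the loss of the ketone carbonyl should cost a little. The forecaster concluded that the transition state would be central. The forecaster reasoned that the unsubstituted silyl group would keep the geometry compact and the barrier low. A ring already held in place should have the same effect on the barrier.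

Now to the calculation. The path runs in one stage, through a saddle point with a single imaginary frequency of 271i cm-1. On the product side the new silicon-oxygen bond comes in as O2-Si7 at 1.72 Å at the product end of the path. The optimised saddle point has O2-Si7 at 1.90 Å at the transition state, and the forecast of 1.93 Å for O2-Si7 came out 0.03 Å too long, which counts as a hit. On the reactant side the computed structure has O6-Si7 at 1.72 Å at the reactant end of the path. The same bond then appears as O6-Si7 at 1.91 Å at the transition state. The forecast of 1.96 Å for O6-Si7 came out 0.05 Å too long, which counts as a hit. O2-Si7 at the transition state, 1.90 Å, and O6-Si7, 1.91 Å, are about the same.

The next question is how far the bonding has moved at the saddle point. The charges are IAO charges and the bond orders are of Wiberg's kind, in the IAO basis, at B3LYP-D3(BJ)/def2-SVP. The two bonds to silicon show an O2-Si7 bond order of 0.47 at the transition state and an O6-Si7 bond order of 0.47. Along the carbon chain the same structure has a C3-C4 bond order of 1.34 and a C4-C9 bond order of 1.40. The two carbon-oxygen bonds stand at an O2-C3 bond order of 1.40 and a C9-O6 bond order of 1.43. Counted against the two ends of the path, O2-Si7 stands at 61% of its change in bond order, and O6-Si7 stands at 40% of its change in bond order. The two forming and breaking bonds have made 50% of their change in bond order on average, with a synchronicity of 0.79 at the transition state. The blind forecast that the transition state would be central holds: this is a central transition state.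

That leaves the energies. Barriers are counted from the minimum at the reactant end of the path; unless something else is named they are given in electronic energy, in the gas phase, at ωB97M-V/def2-TZVP//B3LYP-D3(BJ)/def2-SVP. Overall the step shows a reaction energy in electronic energy between the minima at the two ends of the path at ωB97M-V/def2-TZVP//B3LYP-D3(BJ)/def2-SVP in the gas phase that comes to 0.6 kcal/mol. The climb to the saddle point comes out as a 5.8 kcal/mol barrier in electronic energy above the minimum at the reactant end of the path at ωB97M-V/def2-TZVP//B3LYP-D3(BJ)/def2-SVP in the gas phase. The blind forecast of 15.0 kcal/mol for the barrier in electronic energy above the minimum at the reactant end of the path at ωB97M-V/def2-TZVP//B3LYP-D3(BJ)/def2-SVP in the gas phase came out 9.2 kcal/mol too high.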